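`[Pd+:6]([c:3]1cc2c(n1-c1ccc(cc1)-c1cccc(c1O)OC)c(c(c(=O)[nH]2)C#N)O)(<-[P:5](C)(C)C)<-[OH:2][B-:4]1([c:1]2ccc(cc2)F)OCCO1`

Next to Pd6 sit a fused heteroaryl group through C3, a phosphine through P5 and the hydroxyl oxygen O2 of a boronate. You asked what this step costs, and the drawing is the place to begin: `[Pd+:6]([c:3]1cc2c(n1-c1ccc(cc1)-c1cccc(c1O)OC)c(c(c(=O)[nH]2)C#N)O)(<-[P:5](C)(C)C)<-[OH:2][B-:4]1([c:1]2ccc(cc2)F)OCCO1>>[Pd:6](<-[P:5](C)(C)C)(<-[OH:2][B:4]1OCCO1)([c:3]1n(-c2ccc(cc2)-c2cccc(OC)c2O)c2c(O)c(C#N)c([nH]c2c1)=O)[c:1]1ccc(F)cc1`. The phosphine is trimethylphosphine, bound through P5. The heteroaryl group carries a biaryl group on its ring nitrogen, and a nitrile, a hydroxyl and a ring carbonyl on its fused partner. On B4 sit O2, the fluorophenyl group through C1 and the glycol ring through its own oxygens. The drawing leaves it out, but C1 bridges B4 and Pd6 from the start. What happens here is the transmetalation of an aryl boronate to palladium. C1 leaves B4 for Pd6. The source of the energies and coordinates is a neural network potential, OrbMol v2.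

The forecaster, shown only the drawing, saw a cationic centre with the ipso carbon C1 already leaning into the open site opposite P5, and took the step as mainly a slide of that carbon from boron to palladium, with O2 as a tether throughout. The para fluorine seemed to matter little to how nucleophilic C1 was. The ate boron, the forecaster reasoned, made the carbon-boron bond weak and polarised, and the cationic metal pulled hard on it. Against that, C1 had to settle opposite a strong donor, which limited what the metal gained early, and the forecaster settled on a moderate barrier. At the transition state the forecaster pictured the ring tilted, with C1 shared between the centres, the bond to boron stretched and the contact to palladium still somewhat long of its final value. The end of the step looked clearly downhill, with a strong palladium-aryl bond gained and the charge separation of the ate complex relieved, while the neutral boron drew support from its glycol oxygens and the weakened O2 donor held on less firmly.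

The potential aims to copy ωB97M-V in def2-TZVPD. Here is the answer to your question, taken in order. The measure is gas-phase electronic energy, from the first minimum, unless noted. The step costs a climb of 8.3 kcal/mol in electronic energy to the saddle point. The barrier comes from one starting conformer. The guess for the barrier in electronic energy, 10.0 kcal/mol, ended up 1.7 kcal/mol too high. The same calculation gives 7.9 kcal/mol as the free energy of activation at 298 K (low modes after Grimme), alongside a return barrier of 15.3 kcal/mol in electronic energy. Counted from the start, the final form is 7.0 kcal/mol lower in electronic energy. The forecast of -12.0 kcal/mol for the end minus the start in electronic energy proved 5.0 kcal/mol too low. The free energy of the step at 298 K comes to -7.7 kcal/mol.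

Turn now to the geometry, where the forecaster's picture can be tested atom by atom. In the starting form Pd6-C1 is 2.31 Å, at the top of the barrier 2.15 Å, in the final form 2.04 Å. On the forming bond at the saddle point the forecaster said 2.25 Å, which is 0.10 Å too long. C1-B4 is 1.64 Å in the starting form and 1.98 Å at the top of the barrier. The guess for the breaking bond at the saddle point, 1.85 Å, ended up 0.13 Å too short. At the top of the barrier C1 stands opposite P5, and O2 opposite C3. The remaining atoms finish the picture. The sum of the three oxygen-boron-oxygen angles at B4 reads 341° at the top of the barrier, against 325° in the starting form and 360° in the final form. Pd6-P5 goes from 2.24 Å in the starting form to 2.29 Å at the top of the barrier and to 2.36 Å in the final form. Pd6-C3 is 1.97 Å in the starting form, 1.98 Å at the top of the barrier and 1.97 Å in the final form. No further arrangement of the groups round palladium was computed.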